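`CC/[N:2]=[CH:9]/[CH:7]=[CH:6]\[O:8][C:3](C)=O`

An ethyl group sits on the imine nitrogen N2 and an acetyl group on the enol oxygen O8 in the step as drawn, `CC/[N:2]=[CH:9]/[CH:7]=[CH:6]\[O:8][C:3](C)=O>>CC[N:2](/[CH:9]=[CH:7]\[CH:6]=[O:8])[C:3](C)=O`. As drawn, from left to right, this step is a 1,5-shift of an acyl group from oxygen to nitrogen. Between the two reacting heteroatoms runs a chain of three carbons: C9, bearing one hydrogen, is doubly bonded to N2 and singly bonded to C7, and C7 is doubly bonded to C6, which bears one hydrogen and holds O8. The acetyl carbon C3 carries a methyl group and a carbonyl oxygen. The bond N2-C3 forms and the bond O8-C3 breaks. N2-C9 drops to a single bond, C9-C7 rises to a double bond, C7-C6 drops to a single bond, and C6-O8 rises to a double bond. In the product N2 is an amide nitrogen, bonded to the ethyl group, to C3 and to C9. C6 is an aldehyde carbon with O8 as its carbonyl oxygen, and the alkene C9-C7 links N2 to C6. A barrier is counted from the reactant at its lowest located minimum; the barriers told here are electronic energies, all at B3LYP-D3(BJ)/def2-SVP; the geometries are those optimised in the gas phase, and a solvent model enters by single-point energies on them. For this step a barrier of 12.0 kcal/mol in the gas phase stands beside one of 11.1 kcal/mol in a conductor-like polarizable continuum model of toluene: the change of medium shifts the barrier by -0.9 kcal/mol. In the class as counted, 155 steps, the median shift of the barrier is -0.9 kcal/mol; eight of ten lie between -1.5 kcal/mol and -0.2 kcal/mol; this step, itself counted, lies within that span. Turning to a further step of this class, the estimate of the barrier in the conductor-like model of toluene is the value in the gas phase less 0.9 kcal/mol; the margin that goes with the estimate is 0.7 kcal/mol (so far does the span reach from its median); the margin takes up the spread of the shift: how near a continuum model comes to a real solvent is another matter; with 0.7 kcal/mol of margin on 0.9 kcal/mol, eight cases of ten share the sign of the shift, while its size runs from -1.5 kcal/mol to -0.2 kcal/mol. For the step at hand, 12.0 kcal/mol less 0.9 kcal/mol gives 11.1 kcal/mol, the very value computed in the conductor-like model of toluene, to the tenth; had nothing been taken off, 0.9 kcal/mol would lie between the two.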